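Let us put on the board what the forecaster could see, and what it could not. It had the two drawn molecules, the bonds that change, the method and the medium, and the questions asked. It had no energy, no length and no bond order from the calculation.

To fix the names, partner A is `[CH2:6]=[C:4]1CC[C:7]1=[CH2:8]`, which bears C4, C6, C7 and C8, and partner B is `[CH2:1]=[CH:2]C(=O)C(F)(F)F`, which bears C1 and C2. In partner A two methylene ends, C6 and C8, hang on neighbouring carbons C4 and C7 of a four-membered ring. In partner B the vinyl carbons are C1 and C2. C1 is a plain methylene end, and C2 bears the ketone carbon, which in turn carries the trifluoromethyl group. Two bonds form, C6-C1 and C8-C2. On paper C6-C4, C7-C8 and C1-C2 each drop to a single bond, and C4-C7 rises to a double bond. The product is `O=C([C@H]1CCC2=C(CC2)C1)C(F)(F)F`, in which a six-membered ring shares that double bond with the four-membered one.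

Now the forecast, as we retell it. The forecaster reasoned that the trifluoromethyl ketone pulls electron density out of the vinyl group of partner B. It thought that this should pair well with partner A, whose ends are open methylenes kept in the right arrangement by the small ring. The barrier was expected to lie below that of an unactivated addition of this type, with a further share expected from the loss of entropy. On the two new bonds, the forecaster argued that C2 carries the acyl group, so the bond to C2 should trail the bond to the unsubstituted C1. It expected C6-C1 to be the shorter of the two at the saddle point and C8-C2 the longer. The forecaster judged that an energy-releasing ring closure with an activated partner should put the transition state early.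

We turn to the calculation, and we start with geometry. The reacting atoms form a ring of six atoms at the transition state, endo, with the ketone carbonyl group s-cis to the C1-C2 double bond. The optimised saddle point has C6-C1 at 1.96 Å at the transition state. For this bond, the forecast of 2.12 Å for C6-C1 came out 0.16 Å too long. The other new bond comes next on the board, and here we find C8-C2 at 2.79 Å. The forecast of 2.52 Å for C8-C2 came out 0.27 Å too short. For reference, the path ends with C6-C1 at 1.55 Å at the product end of the path and C8-C2 at 1.55 Å.

How far have the bonds come at that geometry? A word on conventions before we write anything down: the charges are IAO charges and the bond orders are of Wiberg's kind, in the IAO basis, at B3LYP-D3(BJ)/def2-SVP. In these terms C6-C1 has covered 51% of the way to its product bond order at the transition state, and C8-C2 has covered 15% of the way to its product bond order. For the pair, the two forming bonds have made 33% of their change in bond order on average. As to where the saddle point sits on the path, the blind forecast that the transition state would be early holds: the saddle point is early.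

We can also ask where the electrons go and what the partners pay. By the charges, partner A has given up 0.24 e of charge at the transition state.

For energies we need a convention too: barriers are counted from the separated molecules; unless something else is named they are given in free energy (low modes after Grimme, 1 atm), in the gas phase, at ωB97M-V/def2-TZVP//B3LYP-D3(BJ)/def2-SVP. With the transition state viewed as two fragments, the 14.4 kcal/mol of electronic energy to distort partner A, the 12.7 kcal/mol of electronic energy to distort partner B and the electronic interaction energy of -25.9 kcal/mol between them add up to the barrier of 1.2 kcal/mol in electronic energy above the separated molecules at B3LYP-D3(BJ)/def2-SVP in the gas phase.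

The overall change between the two sides is a -25.5 kcal/mol reaction energy in free energy (low modes after Grimme, 1 atm) between the separate, relaxed molecules of the two sides at ωB97M-V/def2-TZVP//B3LYP-D3(BJ)/def2-SVP in the gas phase.

That leaves the height of the climb itself, the quantity the forecaster was asked for. We write on the board a barrier of 25.9 kcal/mol in free energy (low modes after Grimme, 1 atm) above the separated molecules at ωB97M-V/def2-TZVP//B3LYP-D3(BJ)/def2-SVP in the gas phase. Against that value, the blind forecast of 22.0 kcal/mol for the barrier in free energy (low modes after Grimme, 1 atm) above the separated molecules at ωB97M-V/def2-TZVP//B3LYP-D3(BJ)/def2-SVP in the gas phase came out 3.9 kcal/mol too low.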